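Study note on one step, kept for later. The left-hand partner is `COCc1ccc([C:7]#[N+:2][S-:5])cc1`. C7 carries a phenyl ring directly, and the ring position opposite C7 carries a methoxymethyl group. C7 is triple-bonded to N2, N2 bears a formal plus charge, and S5, at the end of the chain, bears a formal minus charge. The other partner is propene, `C[CH:4]=[CH2:8]`. C4 carries one hydrogen and the methyl group, C8 is the methylene end with two hydrogens, and the double bond joins the two. The product as drawn is `COCc1ccc([C:7]2=[N:2][S:5][C@H:4](C)[CH2:8]2)cc1`.

Now read across. The product is drawn with a five-membered ring made of three carbons, one nitrogen and one sulfur. Walk round it: C7, N2, S5, C4, C8, back to C7. So a three-atom chain and a two-atom double bond have joined end to end. Which end meets which? Read the labels: S5 is bonded to C4, the carbon with the methyl group, and C7 is bonded to C8, the methylene end. Two bonds form, C7-C8 and S5-C4. C7-N2 drops to a double bond, and C8-C4 drops to a single bond. Nitrogen and sulfur stay bonded to each other throughout, and the formal charges are gone from the drawing of the product. No hydrogen moves. C4 is a stereocentre in the product, with hydrogen, methyl, S5 and C8 on it, and the drawing shows one configuration. The phenyl ring and the methoxymethyl group come through unchanged, as does the methyl group on C4. All of this is one step, with one saddle point between the complex of the partners and the product.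

Each number in a solvent rests on single points at the gas-phase geometries, in electronic energy at B3LYP-D3(BJ)/def2-SVP, and is set against the gas phase; the barrier is counted from the complex of the two partners; up to 0.5 kcal/mol counts as about the same. The calculation gives the step a barrier of 11.5 kcal/mol in the gas phase. For acetonitrile, the conductor-like model raises the barrier by 0.9 kcal/mol; SMD raises it by 0.9 kcal/mol. For toluene, the conductor-like model raises the barrier by 0.5 kcal/mol; SMD raises it by 0.7 kcal/mol: the first counts as about the same as in the gas phase. Between the two solvents in the conductor-like model the barrier differs by 0.4 kcal/mol, which counts as about the same. Charges are IAO charges. The labelled atoms are, as drawn, C7, N2 and S5 of the three-atom chain and C4 and C8 of the propene double bond; C7-C8 and S5-C4 form there, C7-N2 drops to a double bond and C8-C4 drops to a single bond. At the transition state the labelled atoms bear about as much charge, signs aside, as at the reactant end of the path. Of every 100 steps computed alike whose labelled atoms bear about as much charge, signs aside, at the transition state, acetonitrile in the conductor-like model lowers the barrier in 46, leaves it about the same in 36 and raises it in 18: this step is one of the 18 with the higher barrier; in SMD acetonitrile raises this step's barrier.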